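Start with the groups on the atoms that react in `COc1ccc([CH:2]=[N+:4]=[N-:5])cc1.C/[CH:8]=[CH:6]\C=O>>COc1ccc([C@@H:2]2[N:4]=[N:5][C@H:8](C)[C@@H:6]2C=O)cc1`. On the left, C2 carries one hydrogen and a para-methoxyphenyl ring, and it is bonded to N4, with N5 at the end of the chain. On the right, C6 bears the aldehyde group and C8 bears a methyl group, and those two carbons share the double bond. Now compare the product. C2-C6 and N5-C8 are new bonds, while C2-N4 and C6-C8 each drop to a single bond. C2, N4, N5, C8 and C6 make up a ring of five atoms.

As drawn, from left to right, this step is a 1,3-dipolar cycloaddition of a diazo compound to an alkene.

What would you expect from the structures alone? The forecaster reasoned that the methoxy group should raise the donor orbital of the dipole. It also expected the aldehyde to make the alkene a strong acceptor. The forecaster judged that the bond from C2 to the alpha carbon C6 would be a poorer orbital match than the alternative and would cost some barrier. The forecaster concluded that a well-activated dipole and a conjugated acceptor should still keep the barrier down. The forecaster expected an exothermic reaction from turning two pi bonds into two sigma bonds and closing a five-membered ring. It expected the lost conjugation at the aryl ring and the carbonyl to offset some of that.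

So how high is the climb? The level is ωB97M-V/def2-TZVP//B3LYP-D3(BJ)/def2-SVP in the gas phase, the energies are given in electronic energy and a barrier is counted from the separated molecules, unless something else is named. The calculation places the step at an 11.3 kcal/mol barrier in electronic energy above the separated molecules at ωB97M-V/def2-TZVP//B3LYP-D3(BJ)/def2-SVP in the gas phase. The blind forecast of 13.0 kcal/mol for the barrier in electronic energy above the separated molecules at ωB97M-V/def2-TZVP//B3LYP-D3(BJ)/def2-SVP in the gas phase lies 1.7 kcal/mol over the calculated value and counts as a hit.

Is that the only number you could quote for this saddle point? With zero-point energy you arrive at a 12.7 kcal/mol barrier in electronic energy with zero-point energy above the separated molecules at ωB97M-V/def2-TZVP//B3LYP-D3(BJ)/def2-SVP in the gas phase. Enthalpy comes to a 12.1 kcal/mol barrier in enthalpy above the separated molecules at ωB97M-V/def2-TZVP//B3LYP-D3(BJ)/def2-SVP in the gas phase. The next quantity is the one that enters the rate constant: the cost of reaching the transition state once heat and entropy are both counted. The harmonic treatment gives a 25.8 kcal/mol barrier in free energy (harmonic, 1 atm) above the separated molecules at ωB97M-V/def2-TZVP//B3LYP-D3(BJ)/def2-SVP in the gas phase. Treat the low modes after Grimme and you have a 26.7 kcal/mol barrier in free energy (low modes after Grimme, 1 atm) above the separated molecules at ωB97M-V/def2-TZVP//B3LYP-D3(BJ)/def2-SVP in the gas phase. Change the standard state and the harmonic treatment gives a 23.9 kcal/mol barrier in free energy (harmonic, 1 M) above the separated molecules at ωB97M-V/def2-TZVP//B3LYP-D3(BJ)/def2-SVP in the gas phase. The Grimme treatment in that state stands at a 24.8 kcal/mol barrier in free energy (low modes after Grimme, 1 M) above the separated molecules at ωB97M-V/def2-TZVP//B3LYP-D3(BJ)/def2-SVP in the gas phase.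

And where do you start counting? Move the zero and you get an 18.5 kcal/mol barrier in electronic energy above the complex of the two partners at ωB97M-V/def2-TZVP//B3LYP-D3(BJ)/def2-SVP in the gas phase. The same zero yields a 21.8 kcal/mol barrier in free energy (harmonic, 1 M) above the complex of the two partners at ωB97M-V/def2-TZVP//B3LYP-D3(BJ)/def2-SVP in the gas phase. Counted from the complex of the two partners the barrier in electronic energy at B3LYP-D3(BJ)/def2-SVP in the gas phase is 7.8 kcal/mol higher than counted from the separated molecules. The depth of the complex is no sharp number here: in a double-zeta basis close partners borrow each other's basis functions, and that lowers both the complex and the transition state by a few kcal/mol against the separated molecules.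

Where does the step lead? The path has a -27.5 kcal/mol reaction energy in electronic energy between the minima at the two ends of the path at ωB97M-V/def2-TZVP//B3LYP-D3(BJ)/def2-SVP in the gas phase. The geometry level shows a -17.7 kcal/mol reaction energy in electronic energy between the minima at the two ends of the path at B3LYP-D3(BJ)/def2-SVP in the gas phase. The full step has a -34.8 kcal/mol reaction energy in electronic energy between the separate, relaxed molecules of the two sides at ωB97M-V/def2-TZVP//B3LYP-D3(BJ)/def2-SVP in the gas phase. The blind forecast of -36.0 kcal/mol for the reaction energy in electronic energy between the separate, relaxed molecules of the two sides at ωB97M-V/def2-TZVP//B3LYP-D3(BJ)/def2-SVP in the gas phase lies 1.2 kcal/mol under the calculated value and counts as a hit.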